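To the forecaster, the reactant `C/[C:4](C[N:6](C)[C:8](N)=O)=[N:3]/O` was a molecule that should be reluctant to change. The forecaster reasoned that the lone pair on the urea nitrogen would be spread into the carbonyl group, and it reasoned that the oxime would be stabilised by conjugation. The forecaster argued that both stabilisations should be given up at the saddle point. The product `C[N:6]1C[C@@:4]1(C)[N:3](O)[C:8](N)=O` was expected to sit above the reactant in energy. The forecaster pictured a three-membered ring with a quaternary carbon in it, and it thought that a carbamoyl group on a hydroxylamine nitrogen would be the poorer arrangement. The forecaster concluded that the saddle point should look like the product. It pictured C8 as pinched between the two nitrogens, with the new bond expected to be somewhat shorter than the stretched old one. The forecaster judged that ring closure would add further cost, so the barrier was expected to belong with those of forbidden-looking multicentre rearrangements.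

What can be read off the drawings without any such argument? The labelled reaction is `C/[C:4](C[N:6](C)[C:8](N)=O)=[N:3]/O>>C[C@@:4]1([N:3](O)[C:8](N)=O)C[N:6]1C`. N6-C4 forms and, with the methylene carbon that links the two atoms, closes the three-membered ring. C8-N3 forms. N6-C8 breaks. C4-N3, drawn double in the oxime, drops to a single bond. The four reacting atoms N6, C4, N3 and C8 make a ring of four at the saddle point.

Where do the atoms stand there? The calculation gives 1.60 Å for N6-C4 and 2.12 Å for C8-N3 and 1.58 Å for N6-C8 at the transition state. For the two bonds at the migrating carbon: C8-N3 at the transition state, 2.12 Å, is longer than N6-C8, 1.58 Å.

Distances alone say nothing about shares of change, and a convention is needed for that: charges are IAO charges and bond orders are Wiberg bond orders in the IAO basis, at B3LYP-D3(BJ)/def2-SVP on the data set's geometries. On the ring-closing bond, N6-C4 stands at 75% of its change in bond order at the transition state. On the bonds at C8, C8-N3 stands at 27% of its change in bond order, and N6-C8 stands at 36% of its change in bond order. Across the set, the three forming and breaking bonds have made 46% of their change in bond order on average. The former double bond shows a C4-N3 bond order of 1.14.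

How is charge spread over the four-membered ring? The calculation places 0.50 e on C8 and -0.38 e on N3.

How high does all this stand? A convention comes before any energy: the level is B3LYP-D3/TZVP in the gas phase and the energies are given in electronic energy, unless something else is named; a barrier is counted from the reactant as the data set optimised it on its own. Bond orders and charges are ours, at B3LYP-D3(BJ)/def2-SVP on the geometries of the RGD1 data set; the energies are that set's own, at B3LYP-D3/TZVP; the set assigned the saddle point to this reaction with a trained classifier, and it reports no path followed from it at a DFT level. The calculation gives a barrier in electronic energy at B3LYP-D3/TZVP in the gas phase (above the reactant as the data set optimised it on its own) that comes to 77.2 kcal/mol. Between the two sides it gives a reaction energy of 28.2 kcal/mol in electronic energy at B3LYP-D3/TZVP in the gas phase (between the molecules of the two sides, each as the data set optimised it on its own). For the way back there is a reverse barrier of 49.0 kcal/mol in electronic energy at B3LYP-D3/TZVP in the gas phase (above the product as the data set optimised it on its own).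

Now the items one by one. On the forming bond at C8: the blind forecast of 1.75 Å for C8-N3 at the transition state was 0.37 Å too short. On the breaking bond: the forecast of 1.90 Å for N6-C8 was 0.32 Å too long. On the character of the saddle point: the blind forecast that the transition state would be late does not hold: this is a central transition state. On the height: the blind forecast of 48.0 kcal/mol for the barrier in electronic energy at B3LYP-D3/TZVP in the gas phase (above the reactant as the data set optimised it on its own) was 29.2 kcal/mol too low.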